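The reactant `C=[C:5]([N:8]=[C:6]=O)[CH2:3]N` has three groups on or next to its reacting atoms. C5 is an alkene carbon, doubly bonded to a terminal methylene group, and it bears two further substituents: N8, the nitrogen of an isocyanate group, and the methylene carbon C3. C3 carries two hydrogens and a primary amino group. N8 is doubly bonded to C6, and C6 is doubly bonded to the oxygen at the end of the isocyanate group. The reaction as drawn leads to the isomer `C=[C:5]=[N:8][C:6](=O)[CH2:3]N`. A class means here the same pattern of bonds that form, break or change their order, between the same elements; its members are steps of two public data sets, computed anew.

The step takes C3, with its amino group and its two hydrogens, off C5 and places it on C6, the carbon of the isocyanate group. The C3-C5 bond breaks and the C3-C6 bond forms, in the same step. The C5-N8 bond rises to a double bond, and the N8-C6 bond drops to a single bond. Three bonds at the reacting atoms are drawn alike on both sides: the double bond from C5 to the terminal methylene carbon, the carbon-oxygen double bond at C6 and the bond from C3 to the amino nitrogen. No hydrogen changes its place in the drawn structures. At the saddle point the reacting atoms C3, C5, N8 and C6 form a ring of four atoms. The product is a ketenimine: C5 now bears two double bonds, one to the terminal methylene carbon and one to N8, while C6 is a carbonyl carbon bearing N8 and C3.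

The geometries come from B3LYP-D3(BJ)/def2-SVP; the barriers, electronic energies in the gas phase, count from the minimum at the reactant end of the path. The barrier of this step: 94.3 kcal/mol at M06-2X/def2-TZVP; 94.2 kcal/mol at ωB97M-V/def2-TZVP; the move, -0.1 kcal/mol. Its class, 135 steps computed alike, has a median of +0.7 kcal/mol for that change, with eight of ten from -1.7 kcal/mol to +2.5 kcal/mol: this step lies inside that span. In eight of ten or more of these steps the class's median, added to the barrier at M06-2X/def2-TZVP, gave the barrier at ωB97M-V/def2-TZVP to within 2.4 kcal/mol: on a next step of the class computed alike allow for that much. For this step too the sum came within the allowance: 95.0 kcal/mol, 0.8 kcal/mol from its barrier at ωB97M-V/def2-TZVP; taken as it is, the barrier at M06-2X/def2-TZVP misses that at ωB97M-V/def2-TZVP by 0.1 kcal/mol; this step is one of the 135 steps counted.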